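We write the step on the board, `[CH:4]#[N+:3][CH2-:1].CC(C)(C)OC[C:8]#[CH:2]>>CC(C)(C)OC[C:8]1=[CH:2][CH2:1][N:3]=[CH:4]1`, and start from the bonds it has to make and break. C4-C8 forms and C1-C2 forms, and the drawing marks no bond as broken. C8-C2 and N3-C4 each stand as a triple bond on the left and as a double bond in the ring on the right. The product is drawn with a five-membered ring, and the tert-butoxymethyl group stays on its carbon.

As drawn, from left to right, this step is a 1,3-dipolar cycloaddition of a nitrile ylide to an alkyne.

One saddle point lies between these two ends, and we want its height. But which height do we mean? What happens to the number when we change the kind of energy? What happens when we change the method on the same structures, and what when a surrounding medium enters?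

What follows is electronic energy at ωB97M-V/def2-TZVP on geometries from B3LYP-D3(BJ)/def2-SVP in the gas phase wherever nothing else is named, with each barrier counted from the separated molecules. On that footing, the calculation finds a barrier in electronic energy above the separated molecules at ωB97M-V/def2-TZVP//B3LYP-D3(BJ)/def2-SVP in the gas phase that comes to 7.0 kcal/mol.

Let us walk along the kinds of energy, one at a time, with the structures fixed. Zero-point energy is the nearest neighbour, and with it we write down a barrier in electronic energy with zero-point energy above the separated molecules at ωB97M-V/def2-TZVP//B3LYP-D3(BJ)/def2-SVP in the gas phase that comes to 8.1 kcal/mol. The enthalpy of activation is the difference in enthalpy between the saddle point and the separated molecules, which is electronic energy with zero-point energy and the thermal energy of a given temperature on top. On the board, that term appears as a barrier in enthalpy above the separated molecules at ωB97M-V/def2-TZVP//B3LYP-D3(BJ)/def2-SVP in the gas phase that comes to 7.6 kcal/mol. Now we go over to free energy in its harmonic form, and the calculation arrives at a barrier in free energy (harmonic, 1 atm) above the separated molecules at ωB97M-V/def2-TZVP//B3LYP-D3(BJ)/def2-SVP in the gas phase that comes to 19.6 kcal/mol. We switch the treatment of the low modes, which brings us to a barrier in free energy (low modes after Grimme, 1 atm) above the separated molecules at ωB97M-V/def2-TZVP//B3LYP-D3(BJ)/def2-SVP in the gas phase that comes to 20.1 kcal/mol. The standard state is the last switch on this line. With the harmonic treatment again, we write a barrier in free energy (harmonic, 1 M) above the separated molecules at ωB97M-V/def2-TZVP//B3LYP-D3(BJ)/def2-SVP in the gas phase that comes to 17.7 kcal/mol. With the low modes treated as a moment ago, we write a barrier in free energy (low modes after Grimme, 1 M) above the separated molecules at ωB97M-V/def2-TZVP//B3LYP-D3(BJ)/def2-SVP in the gas phase that comes to 18.3 kcal/mol.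

Next on the board comes the method. Keeping the structures of the saddle point and of the minima on both sides as B3LYP-D3(BJ)/def2-SVP gave them, the barrier in electronic energy above the separated molecules in the gas phase is 4.9 kcal/mol at B3LYP-D3(BJ)/def2-SVP, 8.1 kcal/mol at B3LYP/6-31G(d), 7.1 kcal/mol at ωB97X-D/def2-SVP and 7.0 kcal/mol at ωB97M-V/def2-TZVP. Written as a shift, going from B3LYP-D3(BJ)/def2-SVP to B3LYP/6-31G(d)//B3LYP-D3(BJ)/def2-SVP, in electronic energy in the gas phase, raises the barrier, counted from the separated molecules, by 3.2 kcal/mol. In the same way, going from B3LYP-D3(BJ)/def2-SVP to ωB97X-D/def2-SVP//B3LYP-D3(BJ)/def2-SVP, in electronic energy in the gas phase, raises the barrier, counted from the separated molecules, by 2.2 kcal/mol.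

The last variable on the board is the surrounding medium. Going from the gas phase to a conductor-like polarizable continuum model of acetonitrile at B3LYP-D3(BJ)/def2-SVP, in electronic energy, raises the barrier, counted from the separated molecules, by 1.9 kcal/mol. Beside it on the board, going from the gas phase to the SMD (solvation model based on density) continuum model of acetonitrile at B3LYP-D3(BJ)/def2-SVP, in electronic energy, raises the barrier, counted from the separated molecules, by 1.3 kcal/mol. Then a second solvent comes up for the same pair of models, and going from the gas phase to a conductor-like polarizable continuum model of toluene at B3LYP-D3(BJ)/def2-SVP, in electronic energy, raises the barrier, counted from the separated molecules, by 1.1 kcal/mol. Its other model completes the row: going from the gas phase to the SMD (solvation model based on density) continuum model of toluene at B3LYP-D3(BJ)/def2-SVP, in electronic energy, moves the barrier, counted from the separated molecules, by 0.6 kcal/mol, which counts as about the same.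

Where does the step lead? The path ends with a reaction energy in electronic energy between the minima at the two ends of the path at ωB97M-V/def2-TZVP//B3LYP-D3(BJ)/def2-SVP in the gas phase that comes to -91.5 kcal/mol. The same path also shows a reaction energy in electronic energy between the minima at the two ends of the path at B3LYP-D3(BJ)/def2-SVP in the gas phase that comes to -87.9 kcal/mol.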